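In `c1coc([CH2:9][OH:4])n1.C[CH:3]=[O:5]>>c1coc([CH:9]=[O:4])n1.C[CH2:3][OH:5]`, the bonds to be made are H9-C3 and H4-O5, and the bonds to be broken are H9-C9 and O4-H4.

The step drawn here, read from left to right, is an uncatalysed transfer of two hydrogens from an alcohol to a carbonyl group.

Which molecule carries the two hydrogens at the start? It is the alcohol `[OH:4][CH2:9]c1ncco1`. Its five-membered ring is an oxazole: one oxygen and one nitrogen with a single ring carbon between them, and two further ring carbons joined to each other. The ring carbon between the two heteroatoms bears the side chain, and the side chain is C9. C9 holds four single bonds: to the ring, to O4, to H9 and to one further hydrogen that carries no label. O4 bears H4.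

What receives them? The partner is acetaldehyde, `C[CH:3]=[O:5]`. Its carbonyl carbon C3 bears a methyl group and one hydrogen, and a double bond joins it to O5. O5 bears nothing else.

Where does each hydrogen go? H9 starts on carbon and ends on carbon: H9-C9 breaks and the new bond H9-C3 forms. H4 starts on oxygen and ends on oxygen: O4-H4 breaks and the new bond H4-O5 forms.

What becomes of the two carbon-oxygen bonds? C9-O4 rises to a double bond. C3-O5 drops to a single bond.

Which atoms stand outside these changes? The ring atoms, the unnamed hydrogen on C9, and the methyl group and the hydrogen on C3 belong to no bond that changes.

What is new in the products? `[O:4]=[CH:9]c1ncco1` has an aldehyde group on the ring, with C9 bearing one hydrogen and a double bond to O4. `C[CH2:3][OH:5]` is ethanol: C3 now bears the former H9, and O5 bears the former H4 as a hydroxyl group.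

In this class two molecules meet at the saddle point; level, geometries and harmonic frequencies: B3LYP-D3(BJ)/def2-SVP; ideal gases, 298.15 K, 1 atm each; barriers count from the separated molecules. From electronic to Gibbs free energy a barrier adds three changes: zero-point energy, thermal enthalpy, and entropy times minus the temperature. 22.4 kcal/mol in electronic energy, 32.6 kcal/mol in free energy: a correction of +10.2 kcal/mol. Two molecules become one unit at the saddle point, so free motion turns into vibration: the entropy term alone comes to +13.5 kcal/mol. 91 reactions counted for the class: a median correction of +9.7 kcal/mol, four in five between +8.9 kcal/mol and +10.4 kcal/mol; here it lies inside that range. For a further reaction of the class: its electronic barrier plus 9.7 kcal/mol, margin 0.8 kcal/mol: enough in at least four of five counted reactions. Here: 22.4 kcal/mol plus 9.7 kcal/mol makes 32.1 kcal/mol, against 32.6 kcal/mol computed: 0.5 kcal/mol apart, inside the margin. On the same geometries the more reliable ωB97M-V/def2-TZVP gives this step an electronic barrier of 32.0 kcal/mol.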